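Take the left side of `CS[C:7](=[S:1])[O:5][c:6]1cccc(-c2ccccc2Cl)c1>>CS[C:7]([S:1][c:6]1cccc(-c2ccccc2Cl)c1)=[O:5]`. C7 carries three groups: the doubly bonded S1, the singly bonded O5 and a methylthio group, whose sulfur has no label and stays on C7 on both sides. O5 leads on to C6, a carbon of a benzene ring. Meta to C6, that ring bears a chlorophenyl group, with its chlorine ortho to the link between the two rings. On the right side the ring stands on S1, and O5 has no neighbour but C7.

Which bonds have to change? C6 trades one partner for another: C6-S1 forms and C6-O5 breaks. In the drawing, O5-C7 rises to a double bond and C7-S1 drops to a single bond.

The step drawn here, read from left to right, is a 1,3 shift of an aryl group from oxygen to sulfur in O-aryl thiono compounds.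

The saddle point and the minima on both sides were optimised at B3LYP-D3(BJ)/def2-SVP, and every other level met here is a single point on those structures. Three things are open. How high is the barrier? What is the reaction energy? How far do these numbers differ from level to level?

The setting, unless another is named: electronic energy, B3LYP-D3(BJ)/def2-SVP, the gas phase, with a barrier measured from the minimum at the reactant end of the path.

The barrier comes first. On its own structures, this step has a barrier of 40.6 kcal/mol at B3LYP-D3(BJ)/def2-SVP in the gas phase, in electronic energy, above the minimum at the reactant end of the path. Between reactant and product the calculation places a -13.0 kcal/mol reaction energy at B3LYP-D3(BJ)/def2-SVP in the gas phase, in electronic energy, between the minima at the two ends of the path.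

What happens when the basis set is exchanged on those structures? A single point yields a barrier of 39.3 kcal/mol at B3LYP-D3(BJ)/6-31G(d)//B3LYP-D3(BJ)/def2-SVP in the gas phase, in electronic energy, above the minimum at the reactant end of the path. The reaction energy of the step is then a -13.1 kcal/mol reaction energy at B3LYP-D3(BJ)/6-31G(d)//B3LYP-D3(BJ)/def2-SVP in the gas phase, in electronic energy, between the minima at the two ends of the path. Going from B3LYP-D3(BJ)/def2-SVP to B3LYP-D3(BJ)/6-31G(d)//B3LYP-D3(BJ)/def2-SVP, in electronic energy in the gas phase, lowers the barrier, counted from the minimum at the reactant end of the path, by 1.3 kcal/mol.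

The next level keeps that basis set and carries no dispersion term. Here the step has a barrier of 39.0 kcal/mol at B3LYP/6-31G(d)//B3LYP-D3(BJ)/def2-SVP in the gas phase, in electronic energy, above the minimum at the reactant end of the path, and its two ends are separated by a -13.8 kcal/mol reaction energy at B3LYP/6-31G(d)//B3LYP-D3(BJ)/def2-SVP in the gas phase, in electronic energy, between the minima at the two ends of the path. Going from B3LYP-D3(BJ)/def2-SVP to B3LYP/6-31G(d)//B3LYP-D3(BJ)/def2-SVP, in electronic energy in the gas phase, lowers the barrier, counted from the minimum at the reactant end of the path, by 1.6 kcal/mol.

One more level remains, with another functional and another basis set. The saddle point now stands at a barrier of 44.2 kcal/mol at M06-2X/def2-TZVP//B3LYP-D3(BJ)/def2-SVP in the gas phase, in electronic energy, above the minimum at the reactant end of the path. For the whole step the calculation has a -13.6 kcal/mol reaction energy at M06-2X/def2-TZVP//B3LYP-D3(BJ)/def2-SVP in the gas phase, in electronic energy, between the minima at the two ends of the path. Going from B3LYP-D3(BJ)/def2-SVP to M06-2X/def2-TZVP//B3LYP-D3(BJ)/def2-SVP, in electronic energy in the gas phase, raises the barrier, counted from the minimum at the reactant end of the path, by 3.6 kcal/mol.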